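Exam question: trace the step `C[N-:4][N+:1]#[C:2]c1ccccc1.CO[C:6]#[C:3]C>>CO[c:6]1[c:2](-c2ccccc2)[n:1][n:4](C)[c:3]1C` along its path, and state how high its barrier stands and where its transition state lies.

Answer. Begin with the groups on the reacting atoms. One reactant, `C[N-:4][N+:1]#[C:2]c1ccccc1`, holds a chain of three reacting atoms. N4 bears a methyl group and the formal negative charge, N1 next to it bears the formal positive charge, and C2, joined to N1 by a triple bond, bears the phenyl group. The other reactant, `CO[C:6]#[C:3]C`, has a triple bond between C6 and C3. C6 bears the methoxy group through its oxygen, and C3 bears a methyl group. The product `COc1c(-c2ccccc2)nn(C)c1C` holds a ring of five atoms. That ring carries the phenyl group and the methoxy group on neighbouring atoms.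

Reading the labels across the arrow, two bonds must form. C2-C6 joins the carbon with the phenyl group to the carbon with the methoxy group, and N4-C3 joins the nitrogen with the methyl group to the carbon with the methyl group. C2-N1 and C6-C3, both triple as drawn in the reactants, are ring bonds in the product. As drawn, from left to right, this step is a 1,3-dipolar cycloaddition of a nitrile imine to an alkyne. The path has a single stage.

Two conventions come next. What follows is electronic energy at B3LYP-D3(BJ)/def2-SVP in the gas phase, with each barrier counted from the complex of the two partners, wherever nothing else is named. By bond order is meant the Wiberg bond order in the IAO basis.

Where does the transition state lie? The transition state comes at 16% of the stretch of the path in which the bonds change. The reacting atoms form a ring of five atoms there, N4, N1, C2, C6 and C3, and the distances to read are C2-C6 and N4-C3. At 16% of the stretch of the path in which the bonds change, the electronic energy at B3LYP-D3(BJ)/def2-SVP in the gas phase is 13.4 kcal/mol above the complex of the two partners, with C2-C6 at 2.33 Å (bond order 0.21), N4-C3 at 2.52 Å (0.16).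

How far have the bond changes come at this transition state? Judged by how far the bond changes have come at the transition state, 15% on average (under 40% early, over 60% late), the transition state is early; the per cent of the stretch says where it lies on the way, which is another measure.

How high is the barrier? The climb comes out as a barrier of 13.4 kcal/mol above the complex of the two partners, in electronic energy at B3LYP-D3(BJ)/def2-SVP in the gas phase, and as a barrier of 14.9 kcal/mol above the complex of the two partners, in electronic energy at ωB97M-V/def2-TZVP//B3LYP-D3(BJ)/def2-SVP in the gas phase.

Now return to the same two pairs of atoms, C2 with C6 and N4 with C3. What do C2-C6 and N4-C3 show once the energy lies below the complex of the two partners? At 49% of the stretch of the path in which the bonds change, the electronic energy at B3LYP-D3(BJ)/def2-SVP in the gas phase is 18.4 kcal/mol below the complex of the two partners, with C2-C6 at 1.77 Å (bond order 0.85), N4-C3 at 2.04 Å (0.67). The path goes on beyond the point at 49% of that stretch: the energy there is still 87.9 kcal/mol above the minimum at the product end of the path. The calculation finds a reaction energy that comes to -106.3 kcal/mol between the minima at the two ends of the path, in electronic energy at B3LYP-D3(BJ)/def2-SVP in the gas phase.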